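`C/[N:5]=[C:1](\c1cccc(Cl)c1)[O:2][c:8]1ccccc1`

How high is the barrier for moving this phenyl ring from oxygen to nitrogen, and how much does the answer differ from level to level?

Let us begin with the bonds: C8-N5 has to be made and C8-O2 has to be broken in the step `C/[N:5]=[C:1](\c1cccc(Cl)c1)[O:2][c:8]1ccccc1>>C[N:5]([C:1](c1cccc(Cl)c1)=[O:2])[c:8]1ccccc1`. The step drawn here, read from left to right, is a Chapman rearrangement.

Now read the drawing atom by atom. On the left, C1 carries the chlorophenyl ring, a double bond to N5 and a single bond to O2. O2 holds the phenyl ring through C8, and N5 holds a methyl group. On the right, the phenyl ring stands on N5 through C8, and N5 keeps its methyl group and its link to C1. In the same step, O2-C1 rises to a double bond and C1-N5 drops to a single bond. The four atoms C8, O2, C1 and N5 are the ones whose bonds are drawn differently on the two sides. The chlorine stays in its place on the ring attached to C1.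

The saddle point between these structures and the minima on both sides were optimised at B3LYP-D3(BJ)/def2-SVP. Every other level here is a single point on those geometries. That leaves three questions open. What does going to each other level do to the barrier? What height does the barrier have at each one? And what is the reaction energy at each?

Unless something else is named, an energy here is an electronic energy at B3LYP-D3(BJ)/def2-SVP in the gas phase, and a barrier is counted from the reactant at its lowest located minimum.

Take PBE0-D3(BJ)/def2-SVP to begin with, which has the basis set of the geometry's own level. In electronic energy in the gas phase, the change from B3LYP-D3(BJ)/def2-SVP to PBE0-D3(BJ)/def2-SVP//B3LYP-D3(BJ)/def2-SVP lowers the barrier, counted from the reactant at its lowest located minimum, by 1.5 kcal/mol.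

Next comes M06-2X/6-311+G(d,p), with a different functional and a different basis set. In electronic energy in the gas phase, the change from B3LYP-D3(BJ)/def2-SVP to M06-2X/6-311+G(d,p)//B3LYP-D3(BJ)/def2-SVP raises the barrier, counted from the reactant at its lowest located minimum, by 3.2 kcal/mol.

Then ωB97X-D/6-311+G(d,p) keeps that basis set and changes the functional once again. In electronic energy in the gas phase, the change from B3LYP-D3(BJ)/def2-SVP to ωB97X-D/6-311+G(d,p)//B3LYP-D3(BJ)/def2-SVP moves the barrier, counted from the reactant at its lowest located minimum, by 0.7 kcal/mol, which counts as about the same.

Now the heights themselves, in the same order. The calculation starts from a barrier in electronic energy above the reactant at its lowest located minimum at B3LYP-D3(BJ)/def2-SVP in the gas phase that comes to 39.8 kcal/mol. Next in line is a barrier in electronic energy above the reactant at its lowest located minimum at PBE0-D3(BJ)/def2-SVP//B3LYP-D3(BJ)/def2-SVP in the gas phase that comes to 38.3 kcal/mol. Then comes a barrier in electronic energy above the reactant at its lowest located minimum at M06-2X/6-311+G(d,p)//B3LYP-D3(BJ)/def2-SVP in the gas phase that comes to 43.0 kcal/mol. There remains a barrier in electronic energy above the reactant at its lowest located minimum at ωB97X-D/6-311+G(d,p)//B3LYP-D3(BJ)/def2-SVP in the gas phase that comes to 40.5 kcal/mol.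

Last, the two ends of the path, reactant against product, in the order used for the barriers. The computed step carries a reaction energy in electronic energy between the separate, relaxed molecules of the two sides at B3LYP-D3(BJ)/def2-SVP in the gas phase that comes to -22.5 kcal/mol. Next stands a reaction energy in electronic energy between the separate, relaxed molecules of the two sides at PBE0-D3(BJ)/def2-SVP//B3LYP-D3(BJ)/def2-SVP in the gas phase that comes to -23.7 kcal/mol. Then comes a reaction energy in electronic energy between the separate, relaxed molecules of the two sides at M06-2X/6-311+G(d,p)//B3LYP-D3(BJ)/def2-SVP in the gas phase that comes to -20.8 kcal/mol. The row closes on a reaction energy in electronic energy between the separate, relaxed molecules of the two sides at ωB97X-D/6-311+G(d,p)//B3LYP-D3(BJ)/def2-SVP in the gas phase that comes to -23.1 kcal/mol.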